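Bonds to make and break in `COC[NH2+:3][BH3-:9].[CH2:6]=[O:4]>>COC[NH:3][BH2:9].[CH3:6][OH:4]`: H3-O4 and H9-C6 form, H3-N3 and B9-H9 break. That is two bonds made and two broken, and each of the four has a hydrogen at one end.

Left side. `[BH3-:9][NH2+:3]COC` is one molecule: a boron carrying three hydrogens, joined to a nitrogen carrying two hydrogens, and that nitrogen also holds a methylene carbon that leads through an ether oxygen to a methyl group. As drawn, N3 has a formal plus charge and B9 a formal minus charge. H3 is one of the two hydrogens on N3, and H9 is one of the three on B9. The other partner, `[CH2:6]=[O:4]`, is formaldehyde: C6 double-bonded to O4, two hydrogens on C6, none on O4.

Now follow the two hydrogens. H9 leaves B9 and ends on C6. H3 leaves N3 and ends on O4. Formaldehyde takes up both hydrogens, one at each of its two heavy atoms, and the amine end gives one hydrogen from each of its two central atoms. C6-O4 drops to a single bond. C6 now has three hydrogens and O4 has one, and that is methanol, `CO`.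

Right side, the other product: `[BH2:9][NH:3]COC`. N3 carries one hydrogen, B9 carries two, the two atoms are still joined, and both formal charges are gone. Nothing in the methoxymethyl chain appears among the changing bonds; it passes through the reaction as drawn.

The whole change is written as a single step, with one saddle point between the complex of the two partners and the products. Next question: how high is that saddle point?

No structure was relaxed in a solvent: each number there rests on single points at the gas-phase geometries and is set against the gas phase; energies are electronic, at B3LYP-D3(BJ)/def2-SVP, the barrier counted from the complex of the two partners; 0.5 kcal/mol or less counts as about the same.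

For this step the calculation gives a barrier of 7.4 kcal/mol in the gas phase.

Acetonitrile raises the barrier by 3.2 kcal/mol in the conductor-like model and raises it by 3.7 kcal/mol in SMD.

Toluene raises the barrier by 1.8 kcal/mol in the conductor-like model and raises it by 1.3 kcal/mol in SMD.

Acetonitrile leaves the barrier 1.4 kcal/mol above where toluene leaves it, both in the conductor-like model.

Charges are IAO charges.

The named atoms are N3, B9, H3, H9, C6 and O4 as drawn, and at them H3-O4 and H9-C6 form, H3-N3 and B9-H9 break, and C6-O4 drops to a single bond.

Signs aside, the named atoms bear 0.11 e less charge at the transition state than at the reactant end of the path.

Of every 100 steps computed alike whose named atoms bear over 0.10 e less charge, signs aside, at the transition state, acetonitrile in the conductor-like model lowers the barrier in 31, leaves it about the same in 36 and raises it in 33: this step is one of the 33 with the higher barrier; in SMD acetonitrile raises this step's barrier.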